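Student: How does the formyl group in `C=[C:3](N[C:1](N)=[O:7])[CH:8]=O` get from carbon to oxygen, and what happens to the atoms on the way to `C=[C:3]1N[C:1]1(N)[O:7][CH:8]=O`?

Tutor: Let us begin with what the drawn structures show. C3 is an alkene carbon. It carries a terminal methylene group, the formyl carbon C8, and a nitrogen with one hydrogen. That nitrogen links C3 to C1, the carbonyl carbon of a urea unit. C1 also holds an amino group and is doubly bonded to O7. In the product C8 sits on O7 as a formate ester, and C1 is joined directly to C3. C1, C3 and the nitrogen between them then make up a three-membered ring, with the methylene group still on C3 outside the ring and the amino group still on C1.

Now the list of bonds. C1-C3 forms and C8-O7 forms. C3-C8 breaks. C1-O7 drops to a single bond. The four atoms C1, C3, C8 and O7 are the reacting atoms, and at the transition state they form a ring of four atoms.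

That leaves several things open. How high is the barrier? Where on the path does the transition state lie? Do the bonds change in one go or in separate stages? At the top, how do the breaking bond and the ring-closing bond compare?

Two conventions are needed to read what comes. On energies, barriers are counted from the minimum at the reactant end of the path; unless something else is named they are given in electronic energy, in the gas phase, at B3LYP-D3(BJ)/def2-SVP. On the bonding, the bond orders are of Wiberg's kind, in the IAO basis and the charges are IAO charges.

We start at the reactant end of the stretch and look at the two gaps that must close, and at the bond that still holds the formyl group on carbon. There, 1% into the stretch of the path in which the bonds change, the electronic energy at B3LYP-D3(BJ)/def2-SVP in the gas phase stands at 26.7 kcal/mol above the minimum at the reactant end of the path; C1-C3 is 2.22 Å long (bond order 0.02), C8-O7 is 2.20 Å long (0.10), C3-C8 is 1.58 Å long (0.92).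

How is the whole change organised? The calculation finds that along the path the bonds change in one stage.

Next, the top of the path. As for its place, the transition state comes at 58% of the stretch of the path in which the bonds change, and judged by how far the bond changes have come, the transition state is central. For the bond that holds the formyl group and the bond that closes the small ring, C3-C8 is further along than C1-C3 at the transition state. The height of this point is a barrier in electronic energy above the minimum at the reactant end of the path at B3LYP-D3(BJ)/def2-SVP in the gas phase that comes to 89.3 kcal/mol. A single-point energy on the same geometry yields a barrier in electronic energy above the minimum at the reactant end of the path at ωB97M-V/def2-TZVP//B3LYP-D3(BJ)/def2-SVP in the gas phase that comes to 87.7 kcal/mol.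

Finally we go beyond the saddle point, toward the product side. The things to check are whether C8 still has any hold on C3, what the ester link looks like, and where the ring bond stands. In the computed path, 75% into the stretch of the path in which the bonds change, the electronic energy at B3LYP-D3(BJ)/def2-SVP in the gas phase stands at 77.7 kcal/mol above the minimum at the reactant end of the path; C1-C3 is 1.63 Å long (bond order 0.76), C8-O7 is 1.44 Å long (0.86), C3-C8 is 2.33 Å long (0.08).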